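Student: What does the transition state look like when bromoethane meets this amine?

Tutor: Where does the carbon stand between the nitrogen and the bromine? Let us read the structures before any numbers. The step as drawn is `C1C[N:7](CCC1NC(=O)C(Nc1ccc(Cl)cc1)=O)CC(=O)O.C[CH2:6][Br:5]>>C[CH2:6][N@+:7]1(CC(=O)O)CC[C@@H](NC(=O)C(=O)Nc2ccc(Cl)cc2)CC1.[Br-:5]`. What happens here is an SN2 attack on an alkyl halide by a tertiary amine.

The substrate holds a six-membered ring with one nitrogen in it. The ring carbon across from that nitrogen carries an amide nitrogen, then two adjoining carbonyl groups, then a second amide nitrogen on a chlorine-bearing benzene ring. The ring nitrogen is N7, and besides its two ring carbons it bears one methylene with a carboxylic acid group. C6 is the methylene of the bromoethane: it carries a methyl group, two hydrogens and Br5.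

Comparing the drawn sides, one bond forms, N7-C6, and one breaks, C6-Br5. In the product N7 is a quaternary ammonium nitrogen with four carbons on it, and Br5 is a bromide ion. Each bond needs a length to compare with: the computation returns C6-Br5 measuring 1.96 Å at the path's reactant end and N7-C6 at 1.52 Å at the product end of the path.

Now the picture in the middle: how long are the two bonds at the transition state? The saddle point shows an N7-C6 length of 1.97 Å and C6-Br5 at 2.59 Å at the saddle point. How straight is the line through the three reacting atoms? The geometry has N7-C6-Br5 at 156° at the transition state.

Lengths are one measure of a bond; a second one comes next. For that second measure, Wiberg bond orders and charges are those of GFN2-xTB. How far has each bond changed by that count? The calculation assigns an N7-C6 bond order of 0.37 in the transition structure and a C6-Br5 bond order of 0.49.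

Which partner gives up electrons, and which receives them? The substrate has given up charge at the transition state, and the bromoethane has taken up charge at the transition state.

One question is left: how high is this step? The source of both geometries and energies is OrbMol v2, which is a neural network potential. For the energy, barriers start from the partners' complex, in gas-phase electronic energy, except where stated. The calculation gives this step a barrier of 38.6 kcal/mol. The path was traced from one initial conformer. The potential aims to copy ωB97M-V in def2-TZVPD.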